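The bonds to be made and broken here are read off the labelled atoms of `C[C:2](N)=[O:5].C[C:4](C)(C)[NH2:6]>>C[C:2](N)([O:5][C:4](C)(C)C)[NH2:6]`. A class means here the same pattern of bonds that form, break or change their order, between the same elements; its members are steps of two public data sets, computed anew. Two bonds form, N6-C2 and C4-O5, and one breaks, C4-N6; C2-O5 drops to a single bond. The molecule on the left is acetamide, whose carbonyl carbon C2 bears a methyl group, an amino group and the double bond to O5, and O5 has no further neighbour. The other molecule is tert-butylamine, in which C4 bears three methyl groups and the amino nitrogen N6, and N6 carries two hydrogens. Both are neutral as drawn, and neither contains a ring. The two molecules become one, with C4 carried from N6 across to O5 and N6 attached to C2. No hydrogen changes its atom: N6 has two hydrogens on both sides of the arrow, and the amino group already on C2 is the same on both sides. The methyl group on C2 and the three methyl groups on C4 carry no change of bond either. What is new in the product is a carbon C2 with four neighbours, two of them nitrogens, and an oxygen O5 that bridges C2 and C4 through two single bonds, which leaves a tert-butyl ether on a carbon that also bears two amino groups. The drawn product has no ring and no formal charge. At the saddle point, C2, O5, C4 and N6 form a ring of four atoms. Barriers from the separated molecules, in electronic energy, in the gas phase, on geometries optimised at B3LYP-D3(BJ)/def2-SVP. This step's barrier reads 81.6 kcal/mol at B3LYP/def2-SVP and 74.6 kcal/mol at B3LYP-D3(BJ)/def2-SVP, a move by -7.0 kcal/mol. The class's own record, 121 steps computed alike: a median move of -5.4 kcal/mol, eight of ten from -7.3 kcal/mol to -4.1 kcal/mol: this step lies inside that span. A next step of this class computed alike: its barrier at B3LYP/def2-SVP plus the class's median, give or take 1.9 kcal/mol, is what to expect at B3LYP-D3(BJ)/def2-SVP: it held in eight of ten or more of these steps. For this step the sum is 76.2 kcal/mol and the barrier at B3LYP-D3(BJ)/def2-SVP 74.6 kcal/mol: 1.6 kcal/mol apart, within the allowance; taken as it is, the barrier at B3LYP/def2-SVP misses that at B3LYP-D3(BJ)/def2-SVP by 7.0 kcal/mol; this step is itself among the 121 steps counted.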